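`[N-:3]=[N+:1]=[O:7].COC(=O)[C:2]1=[CH:8]C(=O)C=CC1=O>>COC(=O)[C@:2]12C(=O)C=CC(=O)[C@H:8]1[N:3]=[N:1][O:7]2`

`[N-:3]=[N+:1]=[O:7].CC(=O)[C:2]1=[CH:8]C(=O)C=CC1=O>>CC(=O)[C@:2]12C(=O)C=CC(=O)[C@H:8]1[N:3]=[N:1][O:7]2`

The two reactions drawn here belong to one class: read from left to right, each is a 1,3-dipolar cycloaddition of nitrous oxide to an alkene.

The methoxycarbonyl member and the acetyl member share one partner, nitrous oxide, a chain of three atoms drawn with N3 at its nitrogen end, N1 in the centre and O7 at its oxygen end. They also share the ring of the other partner: a quinone, that is, a six-membered carbon ring with two ketone groups opposite each other and two carbon-carbon double bonds between them. The double bond that reacts is C2-C8; the other ring double bond stays as drawn. In both members two bonds form: O7-C2 joins the oxygen end of nitrous oxide to the substituted ring carbon, and N3-C8 joins its nitrogen end to the neighbouring ring carbon, which bears a hydrogen. C2-C8 drops to a single bond, and O7-N1 drops to a single bond.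

The one group that is changed stands on C2: an ester group joined through its carbonyl carbon in the methoxycarbonyl member, a ketone group joined through its carbonyl carbon in the acetyl member. It sits directly on an atom that gains a bond, and none of its own bonds changes as drawn. Each product is a fused bicycle, in which a five-membered ring of O7, N1, N3, C8 and C2 shares the C2-C8 bond with the six-membered ring. C2 carries O7, C8, a ring carbonyl carbon and the changed group; C8 carries N3 and keeps its hydrogen. Both atoms are drawn as stereocentres.

The barriers are told in electronic energy, in the gas phase; two barriers that lie 1.0 kcal/mol or less apart count as too close to call; the geometries come from B3LYP-D3(BJ)/def2-SVP for both levels; either member's barrier starts from the separated molecules.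

For the methoxycarbonyl member the barrier at M06-2X/def2-TZVP is 34.5 kcal/mol, for the acetyl member it is 32.8 kcal/mol; between the two lies a gap of 1.7 kcal/mol, the acetyl member being the lower.

At ωB97M-V/def2-TZVP one finds a barrier of 31.0 kcal/mol for the methoxycarbonyl member and of 29.3 kcal/mol for the acetyl member; the gap is 1.7 kcal/mol, and the lower barrier is the acetyl member's.

Between M06-2X/def2-TZVP and ωB97M-V/def2-TZVP the two barriers move by -3.5 kcal/mol (the methoxycarbonyl member) and -3.5 kcal/mol (the acetyl member): taken as the acetyl member's barrier less the methoxycarbonyl member's, the gap is -1.7 kcal/mol before the change and after, no move to the tenth.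

Across 107 counted pairs of 124 reactions in this class, the median size of a barrier's move is 3.0 kcal/mol, that of a gap's move 0.2 kcal/mol; 0.3 kcal/mol or less holds for eight of ten gaps; among the 56 pairs with a called gap at M06-2X/def2-TZVP the order is the same at ωB97M-V/def2-TZVP for 52, the other way round for none and too close to call for 4; this pair is among those counted.

Where a further pair of the class comes in, carry the gap over from M06-2X/def2-TZVP to ωB97M-V/def2-TZVP unchanged and allow 0.3 kcal/mol, which covers eight cases of ten; against a gap's 0.2 kcal/mol, a barrier's own median move is 3.0 kcal/mol: twice as much or more; these numbers leave aside how near either level comes to the truth.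

Worked on this pair: a move of 0.0 kcal/mol, within the 0.3 kcal/mol that eight of ten keep; and the order stands: the lower barrier is the acetyl member's at M06-2X/def2-TZVP and at ωB97M-V/def2-TZVP.

How often such an estimate holds was counted on some computed cases of the class; for further cases it may hold less often.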